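`Cl[C:7]1=[C:9](c2ccc(Br)cc2)[O:3][C:1](=[O:8])[C:6]1=[O:5]`

Two bonds have to break on this board, O3-C1 and C1-C6, and the drawing shows none that forms: `Cl[C:7]1=[C:9](c2ccc(Br)cc2)[O:3][C:1](=[O:8])[C:6]1=[O:5]>>[O+:8]#[C-:1].Cl[C:7]([C:9](c1ccc(Br)cc1)=[O:3])=[C:6]=[O:5]`. The ring of `[O:8]=[C:1]1[O:3][C:9](c2ccc(Br)cc2)=[C:7](Cl)[C:6]1=[O:5]` has five atoms, with chlorine on one ring carbon and a bromophenyl group on its neighbour. In what remains of the ring, O3-C9 rises to a double bond, C6-C7 rises to a double bond and C7-C9 drops to a single bond. C1 departs with O8 as `[C-]#[O+]`, and the open chain `O=C=C(Cl)C(=O)c1ccc(Br)cc1` stays behind. The step drawn here, read from left to right, is a loss of carbon monoxide from a furan-2,3-dione to an alpha-oxoketene.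

We have one saddle point to talk about, and several numbers can be called its barrier. How high does it stand? What happens to that height as we pass from one kind of energy to the next? And what happens when we keep the geometries and change the functional and the basis set? Let us fix our terms before we write anything down. What follows is electronic energy at ωB97M-V/def2-TZVP on geometries from B3LYP-D3(BJ)/def2-SVP in the gas phase, with each barrier counted from the reactant at its lowest located minimum, wherever nothing else is named.

We start with the bare number: the step carries a 32.8 kcal/mol barrier in electronic energy above the reactant at its lowest located minimum at ωB97M-V/def2-TZVP//B3LYP-D3(BJ)/def2-SVP in the gas phase. Now for the vibrations. Zero-point energy is the vibrational energy that a molecule keeps even in its lowest vibrational state. With that term included, we write down a 29.8 kcal/mol barrier in electronic energy with zero-point energy above the reactant at its lowest located minimum at ωB97M-V/def2-TZVP//B3LYP-D3(BJ)/def2-SVP in the gas phase. Going on to enthalpy, the board shows a 30.6 kcal/mol barrier in enthalpy above the reactant at its lowest located minimum at ωB97M-V/def2-TZVP//B3LYP-D3(BJ)/def2-SVP in the gas phase. Free energy is the next line, and the harmonic treatment gives a 28.6 kcal/mol barrier in free energy (harmonic, 1 atm) above the reactant at its lowest located minimum at ωB97M-V/def2-TZVP//B3LYP-D3(BJ)/def2-SVP in the gas phase. Handling the low modes after Grimme, we get a 28.9 kcal/mol barrier in free energy (low modes after Grimme, 1 atm) above the reactant at its lowest located minimum at ωB97M-V/def2-TZVP//B3LYP-D3(BJ)/def2-SVP in the gas phase. Then we change the standard state, which gives a 28.6 kcal/mol barrier in free energy (harmonic, 1 M) above the reactant at its lowest located minimum at ωB97M-V/def2-TZVP//B3LYP-D3(BJ)/def2-SVP in the gas phase for the harmonic treatment. For the Grimme treatment, the entry is a 28.9 kcal/mol barrier in free energy (low modes after Grimme, 1 M) above the reactant at its lowest located minimum at ωB97M-V/def2-TZVP//B3LYP-D3(BJ)/def2-SVP in the gas phase.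

We can walk part of the same path on the level of the geometries themselves. There, at B3LYP-D3(BJ)/def2-SVP in the gas phase, electronic energy with zero-point energy in place of electronic energy lowers the barrier, counted from the reactant at its lowest located minimum, by 3.0 kcal/mol. Likewise, at B3LYP-D3(BJ)/def2-SVP in the gas phase, enthalpy in place of electronic energy lowers the barrier, counted from the reactant at its lowest located minimum, by 2.2 kcal/mol. The last entry of this walk is that at B3LYP-D3(BJ)/def2-SVP in the gas phase, free energy (low modes after Grimme, 1 atm) in place of electronic energy lowers the barrier, counted from the reactant at its lowest located minimum, by 3.9 kcal/mol.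

Now we leave the geometries alone and change only the method of the energy. On the geometries optimised at B3LYP-D3(BJ)/def2-SVP, the saddle point's and those of the minima on both sides, the barrier in electronic energy above the reactant at its lowest located minimum in the gas phase comes to 35.2 kcal/mol at B3LYP-D3(BJ)/def2-SVP, 34.6 kcal/mol at M06-2X/def2-TZVP, 42.3 kcal/mol at PBE0-D3(BJ)/def2-SVP, 39.7 kcal/mol at PBE0-D3(BJ)/def2-TZVP and 32.8 kcal/mol at ωB97M-V/def2-TZVP. We take the shifts one at a time. Here, with B3LYP-D3(BJ)/def2-SVP as the reference, M06-2X/def2-TZVP//B3LYP-D3(BJ)/def2-SVP moves the barrier, counted from the reactant at its lowest located minimum, by no more than 0.6 kcal/mol, in electronic energy in the gas phase: the two values count as about the same. The next two entries share one functional. In the first, with B3LYP-D3(BJ)/def2-SVP as the reference, PBE0-D3(BJ)/def2-SVP//B3LYP-D3(BJ)/def2-SVP gives a barrier, counted from the reactant at its lowest located minimum, that is 7.1 kcal/mol higher, in electronic energy in the gas phase. In the second, with B3LYP-D3(BJ)/def2-SVP as the reference, PBE0-D3(BJ)/def2-TZVP//B3LYP-D3(BJ)/def2-SVP gives a barrier, counted from the reactant at its lowest located minimum, that is 4.5 kcal/mol higher, in electronic energy in the gas phase.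

Where does the step lead? The step has a reaction energy of 18.3 kcal/mol in electronic energy between the minima at the two ends of the path at ωB97M-V/def2-TZVP//B3LYP-D3(BJ)/def2-SVP in the gas phase. The reference gives a reaction energy of 25.9 kcal/mol in electronic energy between the minima at the two ends of the path at B3LYP-D3(BJ)/def2-SVP in the gas phase.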